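In `CCC[N+:9](=[CH2:4])[C-:3](C(C)=O)[C:2](C)=[O:7]>>CCC[N:9]1[CH2:4][O:7][C:2](C)=[C:3]1C(C)=O`, a propyl group sits on N9 and two acetyl groups sit on C3; the carbon and oxygen of one acetyl carbonyl bear the labels C2 and O7, and C2 also carries a methyl group. As drawn, from left to right, this step is a ring closure of an acyl azomethine ylide to a 4-oxazoline. On the left, the ylide is a neutral molecule with two formal charges: N9 is positive and joined by a double bond to C4, a methylene end with two hydrogens and no other heavy neighbour, while C3 is negative and joined by single bonds to N9, C2 and the carbon of the second acetyl group. C2 and O7 share a double bond. On the right, the product carries no formal charge and has a ring of N9, C4, O7, C2 and C3. The new bond is C4-O7, a single bond between the methylene carbon and the former carbonyl oxygen. No link between atoms is broken: N9-C4 drops to a single bond, C2-O7 drops to a single bond, and C3-C2 rises to a double bond. In the ring, O7 has two single bonds, N9 has three single bonds, one of them to the propyl group, and C4 is a methylene group between N9 and O7. The energies are electronic, in the gas phase; the geometries come from B3LYP-D3(BJ)/def2-SVP and stay the same at both levels; reaction energies are differences between the reactant and the product, each at its lowest located minimum. The reaction energy of this step is -15.2 kcal/mol at M06-2X/def2-TZVP, -16.1 kcal/mol at ωB97M-V/def2-TZVP; that is a shift of -0.9 kcal/mol. Among the 55 steps counted for this class, the median shift is -1.2 kcal/mol and eight of ten fall between -1.5 kcal/mol and -0.7 kcal/mol; this step, one of those counted, lies inside that span. For a further step of this class, take 1.2 kcal/mol off the value at M06-2X/def2-TZVP, and the result estimates that step's reaction energy at ωB97M-V/def2-TZVP, usually to within 0.5 kcal/mol, as far as that span reaches from the median; that margin is on the change of level alone. On this step: -15.2 kcal/mol less 1.2 kcal/mol gives -16.4 kcal/mol; at ωB97M-V/def2-TZVP the calculation gives -16.1 kcal/mol; the two values lie 0.3 kcal/mol apart, inside the margin; if the 1.2 kcal/mol is left out, the gap comes to 0.9 kcal/mol.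

How often such an estimate holds was counted on some computed cases of the class; for further cases it may hold less often.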